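In the nitrone `C/[CH:2]=[N+:6](/C)[O-:4]`, C2 carries a methyl group and one hydrogen and is double-bonded to N6. N6 bears the formal positive charge, another methyl group and O4, and O4 bears the formal negative charge. In the alkene `COC(=O)C[C:3](C)=[CH2:9]`, C9 is a methylene end with two hydrogens, while C3 carries a methyl group and a methylene group that leads on to the ester group. The carbonyl carbon of the ester group thus stands one carbon away from C3, and C3 bears no hydrogen. The whole change is drawn as `C/[CH:2]=[N+:6](/C)[O-:4].COC(=O)C[C:3](C)=[CH2:9]>>COC(=O)C[C@@:3]1(C)[C@@H:2](C)[N:6](C)[O:4][CH2:9]1`. As drawn, from left to right, this step is a 1,3-dipolar cycloaddition of a nitrone to an alkene. Two bonds form, C2-C3 and O4-C9. C2-N6 and C3-C9, each drawn double in the reactants, drop to a single bond. The product holds a five-membered ring, made up of one nitrogen, one oxygen and three carbon atoms. In it, C3 is bonded to four carbon atoms, C2 to a hydrogen, a methyl group, N6 and C3, and O4 to N6 and C9.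

The path can now be followed from the reactant end to the product end. By bond order is meant the Wiberg bond order in the IAO basis. Unless something else is named, an energy here is an electronic energy at B3LYP-D3(BJ)/def2-SVP in the gas phase and a barrier is counted from the complex of the two partners. Where does the transition state lie? The transition state is reached at 49% of the stretch of the path in which the bonds change. At that saddle point the atoms to look at are C2 and C3, and O4 and C9: once 49% of the stretch of the path in which the bonds change lies behind, the electronic energy at B3LYP-D3(BJ)/def2-SVP in the gas phase has come to 20.2 kcal/mol above the complex of the two partners; C2-C3 measures 2.21 Å (bond order 0.39), O4-C9 measures 2.06 Å (0.40). How high is the barrier? The calculation gives a barrier that comes to 20.2 kcal/mol in electronic energy above the complex of the two partners at B3LYP-D3(BJ)/def2-SVP in the gas phase. Beside it stands a barrier that comes to 24.8 kcal/mol in electronic energy above the complex of the two partners at ωB97M-V/def2-TZVP//B3LYP-D3(BJ)/def2-SVP in the gas phase. How far have the two forming bonds come at this point? At the transition state the two forming bonds stand, on average, at 41% of their change in bond order; under 40% counts as early and over 60% as late, so it is central; the per cent of the stretch measures something else, the place on the way. Which of O4-C9 and C2-C3 has come further? At the transition state, O4-C9 and C2-C3 are about equally far along. Do C2-C3 and O4-C9 change together or one after the other? Along the path C2-C3 and O4-C9 change together. In the calculation, the path has a single stage.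

Then the atoms to look at are again C2, C3, O4 and C9: once 77% of the stretch of the path in which the bonds change lies behind, the electronic energy at B3LYP-D3(BJ)/def2-SVP in the gas phase has come to 9.2 kcal/mol above the complex of the two partners; C2-C3 measures 1.89 Å (bond order 0.75), O4-C9 measures 1.77 Å (0.74). From the point at 77% of that stretch the energy has 29.6 kcal/mol yet to fall to the minimum at the product end of the path. The step comes with a reaction energy that comes to -20.4 kcal/mol in electronic energy between the minima at the two ends of the path at B3LYP-D3(BJ)/def2-SVP in the gas phase.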